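The forecaster could see the drawn structures and the bonds that change; it could see no number of the calculation. The reaction as drawn is `c1c(NC(Nc2c(ccc(-c3[cH:2][cH:6][c:5](OC)c(C(O)=O)c3)c2)Oc2c(cccc2)CC)=O)ccc(C)c1.[CH3:4]>>c1c(ccc(NC(Nc2c(Oc3c(CC)cccc3)ccc(C3[CH:2][C@@H:6]([C:5](=C(C=3)C(O)=O)OC)[CH3:4])c2)=O)c1)C`. The change drawn is an addition of a small carbon radical to a ring carbon of a six-membered aromatic ring. The attacked ring carries the methoxy group on C5, a carboxylic acid group on the neighbouring ring carbon, and an aryl group on the ring carbon next to C2. C6 bears one hydrogen and lies between C5 and C2. One bond forms, C6-C4, and C4 is the carbon of the methyl radical. In the product C6 carries the methyl group and one hydrogen, and C2-C6 and C6-C5 are drawn as single bonds, with the unpaired electron drawn on C2.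

The forecaster reasoned that the new carbon-carbon bond would be offset by the loss of the ring's aromatic character. It expected a real electronic barrier to remain. The forecaster judged that the oxygen group would pose no serious obstacle to a radical as compact as methyl. The spin in the adduct should spread over C5, C2 and the ring carbon between the acid-bearing and aryl-bearing carbons. The methoxy group should then give some stabilisation through its lone pair. The forecaster thought that the acid and the aryl group would sit at nodal positions and would act mainly through polarity. The methyl radical was thought to be nearly neutral, so no strong polar acceleration was expected from the methoxy group. The forecaster concluded that the electronic barrier would lie slightly below that of a plain benzene ring. It reasoned that the merging of two species into one would add an entropy penalty to the free energy barrier. The forecaster expected an exothermic addition with an early transition state, and it expected the forming C6-C4 bond to remain long.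

For the numbers that follow, gas-phase free energy (298 K, 1 atm, low modes after Grimme) is meant, counted from the separate molecules. The energies and coordinates were computed with the neural network potential OrbMol v2. The addition at C6 has a barrier of 19.8 kcal/mol. The blind forecast of 17.0 kcal/mol for the barrier turned out 2.8 kcal/mol too low. The step also comes with a reaction energy that comes to -1.9 kcal/mol between the isolated, relaxed molecules of both sides. The barrier comes from a single starting conformer.

Now the geometry. The two ring bonds at C6 come to C2-C6 at 1.38 Å at the reactant end and C6-C5 at 1.39 Å at the reactant end. The calculation then has a C2-C6 distance of 1.41 Å in the transition state and C6-C5 at 1.42 Å in the transition state. The same bonds measure C2-C6 at 1.50 Å in the path's last minimum and C6-C5 at 1.50 Å at the product end, beside C6-C4 measuring 1.55 Å at the path's end. For the forming bond the computed saddle point shows C6-C4 of length 2.17 Å at the transition state. The guess of 2.29 Å for C6-C4 ended up 0.12 Å too long. The potential was trained to match ωB97M-V with def2-TZVPD. To match DFT on similar steps, the energy of the separated reactants was raised by four tenths of a kcal/mol.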